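The reactant is `CN1[CH2:8][CH:5]=[C:4](c2ccccc2Cl)[CH2:6]1`. Its ring has five atoms, one nitrogen and four carbons, and that nitrogen carries a methyl group. The ring nitrogen is bonded to both C8 and C6, the two carbons that give up hydrogen. C8 is a ring methylene, and H8 is one of its two hydrogens. C6 is the other ring methylene, and H6 is one of its two hydrogens. C8 is joined to C5, which bears one hydrogen and no other group. C6 is joined to C4, which bears a phenyl ring with a chlorine on its ortho carbon. The one double bond of the reactant is C5-C4, so C8 and C6 each stand between the nitrogen and one end of that double bond.

The whole change as drawn is `CN1[CH2:8][CH:5]=[C:4](c2ccccc2Cl)[CH2:6]1>>Cn1[cH:8][cH:5][c:4](-c2ccccc2Cl)[cH:6]1.[H][H]`.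

The step drawn here, read from left to right, is a loss of dihydrogen from a five-membered ring (a 1,4-elimination across the ring).

On the right stand `Cn1[cH:8][cH:5][c:4](-c2ccccc2Cl)[cH:6]1`, a pyrrole ring with the same methyl group on nitrogen, and `[H][H]`, dihydrogen. Reading across the arrow, H8-C8 breaks. C6-H6 breaks as well. H8-H6 forms, and this new bond links the two hydrogens that came from the two carbons flanking the nitrogen.

The ring atoms stay joined in the same order, and the ring keeps its five atoms. What changes inside the ring is the placing of the double bonds. C8-C5 rises to a double bond. C4-C6 rises to a double bond. C5-C4 drops to a single bond. The one double bond of the reactant thus gives way to two in the product. C8 and C6 each end with one hydrogen. The methyl group stays on the nitrogen, and the chlorophenyl group stays on C4, with none of their own bonds among those that form or break. All of this happens in the same step, with one molecule going in and two coming out.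

Counted from the minimum at the reactant end of the path, the energies are electronic, at B3LYP-D3(BJ)/def2-SVP in the gas phase; how far a bond has come is measured by the share made of its change in Wiberg bond order from end to end of the path.

The step has a barrier of 44.7 kcal/mol and a reaction energy of +1.5 kcal/mol.

At the saddle point H8-H6 measures 1.11 Å (bond order 0.39), H8-C8 measures 1.52 Å (bond order 0.47) and C6-H6 measures 1.48 Å (bond order 0.49).

On the mean the three forming and breaking bonds have come 45% of their way at the saddle point; the 128 steps of its class computed alike show a median of 47%, eight of ten between 45% and 55%: this step lies at the lower edge of that span, within a point of its end.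

These steps split at their median reaction energy, +10.1 kcal/mol: the less uphill half has its saddle points at a median of 45%, the other half at 48%: in this class the bonds have come less far at the saddle points of the less uphill steps; this step is of the less uphill half.

Its class beside two others computed alike, in the order of their median reaction energies; each gives that median and the median of how far the bonds have come at the saddle points: a 1,3-dipolar cycloaddition of a nitrile ylide to an alkene, 166 steps: -61.9 kcal/mol, 23%; a Claisen-type [3,3]-sigmatropic rearrangement of an allyl vinyl or allyl aryl ether, sulfide or amine, 2,117 steps: -16.3 kcal/mol, 44%; this step's class, 128 steps: +10.1 kcal/mol, 47%.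

In this step's class the bonds have come within 8 points of the class's median in eight of ten or more of the steps: so much to allow for on a next step of the class; less far the less uphill that next step is. At the more reliable ωB97M-V/def2-TZVP the median reaction energy for the 1,3-dipolar cycloaddition of a nitrile ylide to an alkene would be about -70 kcal/mol in place of -61.9 kcal/mol.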